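`C[c:10]1[n:2][n:4][cH:5][n:8][n:3]1.CO[CH:7]=[CH2:1]>>CO[C@H:7]1[C@:10]2(C)[N:2]=[N:4][C@@H:5]([N:8]=[N:3]2)[CH2:1]1`

`C[c:10]1[n:2][n:4][cH:5][n:8][n:3]1.[CH2:7]=[CH2:1]>>C[C@@:10]12[N:2]=[N:4][C@@H:5]([N:8]=[N:3]1)[CH2:1][CH2:7]2`

The two reactions drawn here belong to one class: read from left to right, each is a Diels-Alder reaction of an azine with an alkene or allene.

The single change between the two structures lies on the alkene: the methoxy member carries a methoxy group on C7, where the hydrogen member carries a hydrogen, and C7 is one of the four atoms that gain a new bond. The alkene of the methoxy member is thus methoxyethene, and that of the hydrogen member is ethene. The azine is the same in both, a tetrazine: a six-membered ring of four nitrogen atoms and two carbon atoms. Its carbon C10 bears a methyl group and its carbon C5 a hydrogen. In both members two bonds form, C10-C7 and C5-C1, and no bond is drawn as breaking. C7-C1 drops to a single bond. In the azine ring, N2-N4 and N3-N8 rise to double bonds, while C10-N2, C10-N3, N4-C5 and N8-C5 drop to single bonds. Each product is a bridged bicycle with C10 and C5 as its bridgeheads, joined by three two-atom bridges: N2-N4, N3-N8 and C7-C1.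

One set of geometries, from B3LYP-D3(BJ)/def2-SVP, serves both levels; electronic energy and the gas phase apply to every barrier here; no lower barrier is named where the two lie within 1.0 kcal/mol; for either member a barrier is the height above the separated molecules.

At B3LYP-D3(BJ)/def2-SVP the calculation gives 9.7 kcal/mol for the methoxy member and 8.6 kcal/mol for the hydrogen member: the two lie 1.1 kcal/mol apart, and the hydrogen member has the lower barrier.

At ωB97M-V/def2-TZVP, the methoxy member has a barrier of 15.6 kcal/mol and the hydrogen member one of 12.3 kcal/mol; the gap is 3.3 kcal/mol, and the lower barrier is the hydrogen member's.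

Between B3LYP-D3(BJ)/def2-SVP and ωB97M-V/def2-TZVP the two barriers move by +5.9 kcal/mol (the methoxy member) and +3.7 kcal/mol (the hydrogen member); the gap between the two, counted as the hydrogen member's barrier less the methoxy member's, changes from -1.1 kcal/mol to -3.3 kcal/mol, by 2.2 kcal/mol.

Among 406 counted pairs that 314 reactions of the class form, 4.0 kcal/mol is the median size of a barrier's move and 0.6 kcal/mol that of a gap's; eight of ten gaps move by 1.5 kcal/mol or less; the order that is called at B3LYP-D3(BJ)/def2-SVP, in 254 pairs, stands at ωB97M-V/def2-TZVP in 202, is turned round in 7 and is too close to call in 45; this pair is one of those counted.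

For a further pair of this class, the estimate of the gap at ωB97M-V/def2-TZVP is the gap at B3LYP-D3(BJ)/def2-SVP, to within 1.5 kcal/mol in eight cases of ten; against a gap's 0.6 kcal/mol, a barrier's own median move is 4.0 kcal/mol: twice as much or more; the 1.5 kcal/mol comes from the spread of the gaps' moves and says nothing of the error of either level.

Here the gap moves by 2.2 kcal/mol, which is beyond the allowance of 1.5 kcal/mol; the order of the two holds, with the hydrogen member the lower at B3LYP-D3(BJ)/def2-SVP as at ωB97M-V/def2-TZVP.

How often such an estimate holds was counted on some computed cases of the class; for further cases it may hold less often.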